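`c1cc[cH:9][c:13](-[n:8]2[c:1](n[n:11][c:7]2[N:5]2[CH2:3]CC(c3ccccc3)CC2)[CH2:4]C)[c:6]1[F:10]`

A five-membered ring of two carbons and three nitrogens, with C1, N11, C7 and N8 among its atoms, bears a fluorinated benzene ring on N8 through the single bond N8-C13. The same ring holds an ethyl group on C1 and, on C7, the nitrogen N5 of a six-membered piperidine ring with a phenyl group at its far carbon. `c1cc[cH:9][c:13](-[n:8]2[c:1](n[n:11][c:7]2[N:5]2[CH2:3]CC(c3ccccc3)CC2)[CH2:4]C)[c:6]1[F:10]` The neural network potential OrbMol v2 produced the structures and energies. The moving part is the bond N8-C13. The motion is a turn about the bond that joins two aromatic rings, by way of the flat form. Around N8-C13, C1 bears a methylene carbon, C7 bears a nitrogen substituent, C6 bears a fluorine and C9 bears a hydrogen. Going through the plane brings C1 past C9 and C7 past C6.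

The forecaster began by placing the two rings near a right angle at the start, with the groups on C1 and C7 and the fluorine and hydrogen of the aryl ring all competing for room. It judged the weak conjugation between the electron-rich triazole and the aryl ring unable to pay for those contacts, and it let F10 lean a little away from the bulky amine. In the flat form it foresaw two contacts at once: the hydrogen on C9 pressing into the methylene of the ethyl group, a moderate clash as the methyl could turn out of plane, and F10 meeting N5 and its ring methylenes, including C3 with H3, which it rated the costly one. It supposed that the piperidine could ease this by turning about C7-N5 and pyramidalising N5, at the price of donation into the triazole. It then reasoned that the five-membered ring splayed its substituents outward, keeping the barrier well below that of a comparable six-membered biaryl, while angle opening at N8 and C13 and out-of-plane bending absorbed further strain. Fluorine, though small, it still counted as a real addition over a plain phenyl case, with its lone pairs repelling the amine nitrogen.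

The calculation followed the passage from the first minimum over the saddle point to the second. The twist of one ring against the other goes from about 70° at the outset to 7° at the top and to about 75° at the finish. The guess for the twist at the start, 76°, lay about 6° too wide. N8-C13 is 1.42 Å at the outset, 1.44 Å at the top and 1.42 Å at the finish. The angle N8-C13-C6 moves from 120° at the outset to 128° at the top and to 120° at the finish. At the top, where C1 meets C9, H4···H9 is down to 1.85 Å. At the top, where C7 meets C6, H3···F10 is down to 2.48 Å. The group joined through C7-N5 turns as well.

Energies are gas-phase electronic energy, counted from the starting minimum, if nothing else is said. The passage demands a climb of 20.0 kcal/mol in electronic energy to the saddle point. The barrier belongs to a single initial conformer. On the barrier in electronic energy the forecaster gave 15.0 kcal/mol, which is 5.0 kcal/mol too low. The potential was built to copy ωB97M-V in def2-TZVPD. The second minimum sits 1.6 kcal/mol above the first in electronic energy. That minimum faces 18.4 kcal/mol in electronic energy for the reverse step. The thermal treatment assigns a free energy barrier of 21.8 kcal/mol at 298 K (low modes after Grimme). The free energy of the step at 298 K comes to 1.4 kcal/mol. Only this passage was computed, not the one that brings C1 past C6.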